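Question: for the step `O=[N+]([O-])c1cccc([N:7]=[N+:5]=[N-:3])c1.O=C1OC[CH:1]=[CH:4]1>>O=C1OC[C@@H:1]2[N:3]=[N:5][N:7](c3cccc([N+](=O)[O-])c3)[C@H:4]12`, which bonds change, what does the transition state look like and how high is the barrier?

The forecaster pictured the azide chain adding across the double bond of the ring, with the two new bonds closing in one step. As drawn, from left to right, this step is a 1,3-dipolar cycloaddition of an azide to an alkene. Partner A is `[N-:3]=[N+:5]=[N:7]c1cccc([N+](=O)[O-])c1`, which bears N3, N5 and N7, and partner B is `O=C1[CH:4]=[CH:1]CO1`, which bears C1 and C4.

N7 carries the nitrophenyl ring, N5 stands in the middle of the azide chain and N3 is its free end. C4 is the ring carbon next to the carbonyl carbon, and C1 is the ring carbon next to the methylene end. The drawn product has two new bonds, N7-C4 and N3-C1, and the atoms N3, N5, N7, C4 and C1 close a new ring of five atoms that shares C4-C1 with the old ring. C4-C1 drops to a single bond, and so does N7-N5.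

The forecaster reasoned that the carbonyl group made C1 the more electrophilic end of the double bond. It mistook N3 for the more nucleophilic end of the chain, which in an azide is the substituted nitrogen, here N7. The forecaster concluded that N3-C1 should be the shorter of the two forming bonds at the transition state and that N7-C4 should be the longer one. The forecaster judged that both partners were electron-poor and that their frontier-orbital match was only moderate. The forecaster inferred that this match would push the barrier up and that the loss of translational and rotational entropy would add to it. Both forming bonds should still be long at the transition state and the bending of the azide should be partial, so the forecaster judged the transition state central.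

Now the calculation. The path has a single stage. Its saddle point carries a single imaginary frequency of 392i cm-1. Within that mode, N7-C4 makes up 37% of the stretching of the two forming bonds in the imaginary mode, and N3-C1 makes up 63% of the stretching of the two forming bonds in the imaginary mode.

Turning to the geometry of the saddle point, the optimised structure has N7-C4 measuring 2.10 Å at the transition state. The forecast of 2.30 Å for N7-C4 turned out 0.20 Å too long. The other forming bond comes out with N3-C1 measuring 2.06 Å. The forecast of 2.05 Å for N3-C1 turned out 0.01 Å too short, which counts as a hit. The finished ring has N7-C4 measuring 1.46 Å at the product end of the path and N3-C1 measuring 1.48 Å.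

How far have the bonds come at the saddle point? By bond order is meant the Wiberg bond order in the IAO basis, by charge the IAO charge, at B3LYP-D3(BJ)/def2-SVP. The two new contacts show an N7-C4 bond order of 0.33 at the transition state and an N3-C1 bond order of 0.41. Inside the partners, the same structure has an N7-N5 bond order of 1.41, a C4-C1 bond order of 1.45 and an N3-N5 bond order of 2.06. N7-C4 stands at 35% of its change in bond order, and N3-C1 stands at 42% of its change in bond order. On average the two forming bonds stand at 38% of their change in bond order, alongside a synchronicity of 0.91 at the transition state. The blind forecast that the transition state would be central does not hold: this is an early transition state. Between the partners, partner A has taken up 0.04 e of charge at the transition state, and partner B has given up 0.04 e of charge at the transition state.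

The last question is the height of the climb. For the energies, unless the sentence names something else, read every energy as free energy (low modes after Grimme, 1 M) at ωB97M-V/def2-TZVP on geometries from B3LYP-D3(BJ)/def2-SVP in the gas phase and every barrier as measured from the complex of the two partners. The step as a whole comes with a reaction energy that comes to -12.4 kcal/mol between the minima at the two ends of the path, in free energy (low modes after Grimme, 1 M) at ωB97M-V/def2-TZVP//B3LYP-D3(BJ)/def2-SVP in the gas phase. The barrier in free energy (low modes after Grimme, 1 M) above the complex of the two partners in the gas phase, always with the saddle point and the minima on both sides as optimised at B3LYP-D3(BJ)/def2-SVP, comes to 24.9 kcal/mol at B3LYP-D3(BJ)/def2-SVP, 27.6 kcal/mol at M06-2X/6-31G(d), 31.8 kcal/mol at M06-2X/def2-TZVP, 24.9 kcal/mol at PBE0-D3(BJ)/def2-TZVP and 29.7 kcal/mol at ωB97M-V/def2-TZVP. The blind forecast of 26.0 kcal/mol for the barrier in free energy (low modes after Grimme, 1 M) above the complex of the two partners at ωB97M-V/def2-TZVP//B3LYP-D3(BJ)/def2-SVP in the gas phase turned out 3.7 kcal/mol too low.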